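Notes on one pair. The nitro member is `N#C/[CH:3]=[CH:6]/[CH:2]=[CH2:9].O=[N+]([O-])[CH:4]=[CH2:5]>>N#C[C@@H:3]1[CH:6]=[CH:2][CH2:9][C@H:4]([N+](=O)[O-])[CH2:5]1`, and the dimethylcarbamoyl member is `N#C/[CH:3]=[CH:6]/[CH:2]=[CH2:9].CN(C)C(=O)[CH:4]=[CH2:5]>>CN(C)C(=O)[C@@H:4]1[CH2:9][CH:2]=[CH:6][C@H:3](C#N)[CH2:5]1`.

The pair shown is made of two reactions of a single class: from left to right as drawn, a Diels-Alder reaction each time.

Same in both members: the left-hand side holds two molecules, and one of them is the diene, a four-carbon chain running C9, C2, C6, C3 with the cyano group on C3. The other is an alkene with a methylene end at C5 and a substituted carbon at C4. The right-hand side is one molecule, a ring of six carbons: C3, C6, C2, C9, C4, C5. Bonds, told once for both members: C9-C4 forms and C3-C5 forms, and these two new bonds close the ring. C9-C2 drops to a single bond, C6-C3 drops to a single bond, and C4-C5 drops to a single bond. C2-C6 rises to a double bond, so the ring has one double bond, between C2 and C6. The changed group is the one on C4: the nitro group in the nitro member, the dimethylcarbamoyl group in the dimethylcarbamoyl member. On the left-hand side it sits directly on C4, an alkene carbon. On the right-hand side it sits on C4 as well, now a ring carbon bonded to C9 and C5, so in both members it stands on an atom whose bonds change.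

Right-hand side less left-hand side, taken between the separate, relaxed molecules of the two sides: that is either member's reaction energy; the same structures, optimised at B3LYP-D3(BJ)/def2-SVP, are used for both kinds of energy, and the harmonic frequencies come from that level; the four reaction energies are computed at B3LYP-D3(BJ)/def2-SVP for the gas phase; which member has the lower, that is the more negative, reaction energy is said only for differences above 1.0 kcal/mol; the conditions behind a free energy are an ideal gas at 1 atm for each molecule, and 298.15 K; two molecules end as one in both reactions: translation and rotation are given up for vibration, a loss of entropy that the free energy counts and the electronic energy does not.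

In electronic energy the reaction energy of the nitro member is -43.5 kcal/mol and that of the dimethylcarbamoyl member -41.7 kcal/mol: the nitro member is lower in reaction energy by 1.8 kcal/mol.

For the reaction energy in free energy the calculation returns -25.1 kcal/mol for the nitro member and -22.2 kcal/mol for the dimethylcarbamoyl member; the two differ by 2.9 kcal/mol, with the nitro member the lower.

The dimethylcarbamoyl member's reaction energy less the nitro member's equals the energy of an exchange on paper, in which the dimethylcarbamoyl member's reaction runs forwards and the nitro member's backwards.

Between electronic energy and free energy the shifts in reaction energy are +18.4 kcal/mol for the nitro member, +19.5 kcal/mol for the dimethylcarbamoyl member: the difference goes from +1.8 kcal/mol to +2.9 kcal/mol, a change of 1.1 kcal/mol.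

In this class, where 3,577 pairs of 3,821 reactions are counted, signs aside, the median is 18.9 kcal/mol for a reaction energy's shift and 0.4 kcal/mol for a difference's change, and 0.8 kcal/mol bounds the change in eight pairs out of ten; a lower member is named in electronic energy in 2,301 pairs; in free energy that member stays lower in 2,071, gives way in none, and the call is too close in 230; that count includes this pair.

Looking ahead to the next pair of this class, take the difference as it stands in electronic energy and use that value in free energy: eight pairs out of ten stay within 0.8 kcal/mol; the lower member stays the lower in 2,071 of 2,301 pairs that can be ranked; one reaction energy alone shifts by 18.9 kcal/mol in the median, at least double the 0.4 kcal/mol of a difference; what is measured is the change of the kind of energy, not the error of the harmonic treatment.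

This pair's own difference changes by 1.1 kcal/mol between the two settings, outside the rule's 0.8 kcal/mol; the ranking is the same both times: the nitro member lies lower in electronic energy and in free energy.

How often such an estimate holds was counted on some computed cases of the class; for further cases it may hold less often.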